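What did the forecaster have to go on? It had the drawn structures of the two reactants and of the product, the list of bonds that change, and the level and medium of the calculation. It had no energy, no length and no bond order.

The structures themselves say this much. Partner A is `C[N-:4][N+:1]#[C:3]C(F)(F)F`, which bears N1, C3 and N4, and partner B is `[CH:2]#[C:7]OC`, which bears C2 and C7. In partner A, N4 carries a methyl group and a formal negative charge, N1 carries a formal positive charge, and C3 carries the trifluoromethyl group. In partner B, C7 carries the methoxy group and C2 carries a hydrogen. The new bonds are C3-C7 and N4-C2, and with them a pyrazole ring closes. The whole step is `C[N-:4][N+:1]#[C:3]C(F)(F)F.CO[C:7]#[CH:2]>>CO[c:7]1[c:3](C(F)(F)F)[n:1][n:4](C)[cH:2]1`. At the saddle point the reacting atoms make a ring of five.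

How high would the barrier be? The forecaster reasoned that the trifluoromethyl group would make C3 the electrophilic end of its molecule and leave N4 as the nucleophilic end. It reasoned that the methoxy group would make C2 the nucleophilic carbon of the alkyne and C7 the electrophilic one. Like would then meet like at both ends. The forecaster concluded that the polar matching should be poor, so that no strong contact of a giving end with a taking end could help the two molecules over the top. Its guessed barrier was set by that thought.

How long would the two new bonds be at the saddle point? The forecaster thought that neither pairing should outweigh the other, so the two lengths were expected to differ only moderately. It expected the carbon-carbon bond to be the more advanced and the nitrogen-carbon bond to trail it.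

Where on the path would the saddle point lie? The forecaster argued that a large driving force should push it toward the reactant side. It judged that the barrier would be too high for that to decide the matter, and its guess was a central transition state.

Now the geometry. The optimised saddle point has a single imaginary frequency of 319i cm-1, and the path has a single stage. On the carbon-carbon side it shows a C3-C7 distance of 2.28 Å at the transition state. The forecast of 2.25 Å for C3-C7 is 0.03 Å shorter than the calculated value and counts as a hit.

The nitrogen-carbon side comes next, with an N4-C2 distance of 2.56 Å. For this contact, the forecast of 2.40 Å for N4-C2 is 0.16 Å shorter than the calculated value.

The energy needs a convention. Here energies are given in electronic energy at ωB97M-V/def2-TZVP//B3LYP-D3(BJ)/def2-SVP in the gas phase, unless something else is named, and a barrier is counted from the complex of the two partners. From the two molecules held apart, the climb comes out as a 4.9 kcal/mol barrier in electronic energy above the separated molecules at B3LYP-D3(BJ)/def2-SVP in the gas phase, and the 9.1 kcal/mol of electronic energy to distort partner A, the 5.6 kcal/mol of electronic energy to distort partner B and the electronic interaction energy of -9.8 kcal/mol between them add up to the barrier of 4.9 kcal/mol in electronic energy above the separated molecules at B3LYP-D3(BJ)/def2-SVP in the gas phase. From the complex, the calculation finds a 12.4 kcal/mol barrier in electronic energy above the complex of the two partners at ωB97M-V/def2-TZVP//B3LYP-D3(BJ)/def2-SVP in the gas phase. The blind forecast of 14.5 kcal/mol for the barrier in electronic energy above the complex of the two partners at ωB97M-V/def2-TZVP//B3LYP-D3(BJ)/def2-SVP in the gas phase lies 2.1 kcal/mol over the calculated value.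

How far have the bonds come at that point? As to the measures used, the bond orders are of Wiberg's kind, in the IAO basis and the charges are IAO charges, at B3LYP-D3(BJ)/def2-SVP. By these measures C3-C7 has made 17% of its change in bond order at the transition state, and N4-C2 has made 13% of its change in bond order. Further, on average the two forming bonds stand at 15% of their change in bond order. On the place of the saddle point along the path, the blind forecast that the transition state would be central does not hold: the saddle point is early.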